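I begin with the ring of five reacting atoms at the saddle point of this step: `c1csc([C:4]#[N+:7][O-:6])c1.COC[C:8]#[C:5]C>>COC[c:8]1[o:6][n:7][c:4](-c2cccs2)[c:5]1C`. Going round it, I count C4, N7, O6, C8 and C5. C4 carries the thiophene ring and shares a triple bond with N7, and N7 carries O6. That is the whole reacting end of the first molecule. In the second molecule, C8 and C5 share the triple bond. C8 carries the methoxymethyl group and C5 carries the methyl group. Two new bonds must form, C4-C5 and O6-C8. The product is a five-membered ring with O6 and N7 side by side, and the thiophene ring stays on C4. The step drawn here, read from left to right, is a 1,3-dipolar cycloaddition of a nitrile oxide to an alkyne.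

Now the energies, and I fix my questions before I touch them. How high is the saddle point? How much energy separates the two sides? How far do these numbers differ from level to level? The saddle point and the minima on both sides were optimised at B3LYP-D3(BJ)/def2-SVP, and every other level is a single point on those structures. Unless the sentence names something else, read every energy as electronic energy at B3LYP-D3(BJ)/def2-SVP in the gas phase and every barrier as measured from the separated molecules.

I start at the geometry's own level. The calculation has a barrier of 10.5 kcal/mol in electronic energy above the separated molecules at B3LYP-D3(BJ)/def2-SVP in the gas phase. Across the whole step stands a reaction energy of -80.0 kcal/mol in electronic energy between the separate, relaxed molecules of the two sides at B3LYP-D3(BJ)/def2-SVP in the gas phase. That is my reference.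

Now the same structures, with the dispersion term switched off. Here I read a barrier of 18.5 kcal/mol in electronic energy above the separated molecules at B3LYP/def2-SVP//B3LYP-D3(BJ)/def2-SVP in the gas phase. The two sides of the step stand apart by a reaction energy of -71.7 kcal/mol in electronic energy between the separate, relaxed molecules of the two sides at B3LYP/def2-SVP//B3LYP-D3(BJ)/def2-SVP in the gas phase. At B3LYP-D3(BJ)/def2-SVP, in electronic energy, the D3(BJ) dispersion term lowers the barrier, counted from the separated molecules, by 8.0 kcal/mol.

Next I keep the basis set, put the dispersion term back and change the functional. The saddle point now comes out with a barrier of 11.1 kcal/mol in electronic energy above the separated molecules at PBE0-D3(BJ)/def2-SVP//B3LYP-D3(BJ)/def2-SVP in the gas phase. For the whole step I get a reaction energy of -87.5 kcal/mol in electronic energy between the separate, relaxed molecules of the two sides at PBE0-D3(BJ)/def2-SVP//B3LYP-D3(BJ)/def2-SVP in the gas phase. With B3LYP-D3(BJ)/def2-SVP as the reference, PBE0-D3(BJ)/def2-SVP//B3LYP-D3(BJ)/def2-SVP moves the barrier, counted from the separated molecules, by no more than 0.6 kcal/mol, in electronic energy in the gas phase: the two values count as about the same.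

One level remains, and it changes the functional and the basis set at once. Its saddle point has a barrier of 15.7 kcal/mol in electronic energy above the separated molecules at M06-2X/6-311+G(d,p)//B3LYP-D3(BJ)/def2-SVP in the gas phase. Its two sides stand apart by a reaction energy of -80.5 kcal/mol in electronic energy between the separate, relaxed molecules of the two sides at M06-2X/6-311+G(d,p)//B3LYP-D3(BJ)/def2-SVP in the gas phase. With B3LYP-D3(BJ)/def2-SVP as the reference, M06-2X/6-311+G(d,p)//B3LYP-D3(BJ)/def2-SVP gives a barrier, counted from the separated molecules, that is 5.2 kcal/mol higher, in electronic energy in the gas phase.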